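`C[C:1](=[O:2])[N:8](c1ccncc1)[SiH3:3]`

Nitrogen N8 in the starting amide, `C[C:1](=[O:2])[N:8]([SiH3:3])c1ccncc1`, carries three groups: an acetyl group through its carbonyl carbon C1, a silyl group through Si3, and a pyridine ring through the ring carbon opposite the ring nitrogen. That ring has six atoms, five carbons and one nitrogen. C1 bears a methyl group and the doubly bonded oxygen O2, and O2 has no other neighbour. Si3 bears three hydrogens, and N8 is its one other neighbour. With labels on the atoms that matter, the whole change is drawn as `C[C:1](=[O:2])[N:8](c1ccncc1)[SiH3:3]>>C/[C:1]([O:2][SiH3:3])=[N:8]\c1ccncc1`. As drawn, from left to right, this step is a 1,3-shift of a silyl group from nitrogen to oxygen.

Reading across the arrow as a bench chemist reads a scheme, I start at silicon. Si3-N8 breaks and Si3-O2 forms, so the silyl group ends up on the oxygen of the old carbonyl group. Si3 starts on one end of the chain N8-C1-O2 and finishes on the other. That leaves the chain itself to be redrawn. N8-C1, a single bond on the left, rises to a double bond on the right. C1-O2, a double bond on the left, drops to a single bond. The amide on the left has become a silyl imidate on the right.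

The groups that stay put are easy to tick off. The methyl group remains on C1, the pyridine ring remains on N8, and the three hydrogens remain on Si3. In the product, C1 has the methyl carbon, O2 and N8 as neighbours, O2 has C1 and Si3, and N8 has C1 and the ring carbon. Left and right hold the same atoms, so the two structures are isomers, and each is drawn as a neutral molecule. All the bonds that change lie among the four atoms Si3, N8, C1 and O2.

A bond's progress is the share made of its change in Wiberg bond order from end to end of the path; the energies, electronic, in the gas phase, at B3LYP-D3(BJ)/def2-SVP, count from the minimum at the reactant end of the path. The barrier comes to 11.6 kcal/mol, the reaction energy to +1.4 kcal/mol. The saddle point has Si3-O2 at 1.94 Å (bond order 0.44) and Si3-N8 at 2.04 Å (bond order 0.45). 52%: so far, on the mean, the two forming and breaking bonds have come at the saddle point; over 162 steps of the class, computed alike, the median is 52%, and the middle eight tenths run from 48% to 54%: this step lies inside that span. Of these steps the half with a reaction energy of +4.6 kcal/mol or under has its saddle points at a median of 50%, the other half at 53%: 3 points apart, the less uphill half the less far along, but step by step the tie is weak (a correlation of +0.47 between reaction energy and progress; under +0.50): in this class the two halves do not part clearly; this step is of the less uphill half. Taken class by class, 167 classes computed alike: the classes' saddle points lie at a median of 26% in the third with the most downhill median reaction energies (-107.9 kcal/mol to -35.0 kcal/mol), 39% in the middle third, 51% in the third at the uphill end (-7.8 kcal/mol to +38.4 kcal/mol); this step's class, at +4.6 kcal/mol, belongs to the last third; for related steps textbooks know this direction, the more downhill the earlier the saddle point, as the Hammond postulate. A next step of this step's class has 4 points to allow for around the class's median: eight of ten or more of its steps keep within that.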